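I look at the reactant, `[H]/N=[CH:6]\[CH:4](O)[NH:3][C:1](N)=O`, and read off what sits where. C4 bears a hydroxyl group and is bonded to N3 and to C6. C6 is the carbon of an imine group. N3 is bonded to C1, a carbonyl carbon that also bears an amino group. The products are `[H]/[N:3]=[CH:4]/O` and `[H]/N=[CH:6]\[C:1](N)=O`. So C1-C6 forms. C4-C6 breaks. N3-C1 breaks. C4-N3 rises to a double bond. No hydrogen changes its place between the drawn structures. The reacting atoms C1, N3, C4 and C6 form a ring of four atoms at the transition state.

What would one expect from the structures alone? The forecaster reasoned that breaking two sigma bonds and making a carbon-carbon bond in so tight a ring should cost a great deal. It thought that the hydroxyl group on C4 and the lone pair on N3 would stabilise cationic character at C4, and that the amino group on C1 would help as N3-C1 loosens. It expected these groups to bring the barrier down somewhat. The forecaster argued that C6 would have to release C4 and attack C1 with the same orbital, which it judged awkward. The forecaster reasoned that the oxygen and nitrogen lone pairs could push C4-C6 out, while C1 should stay partly bound to N3 as it takes on C6. It therefore expected C4-C6 to be further along than N3-C1 at the saddle point, with C4-C6 strongly stretched and N3-C1 stretched by a smaller amount.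

The RGD1 data set reports no path followed from this saddle point at a DFT level; it assigned the saddle point to this reaction with a trained classifier. The saddle point and the energies are the set's: electronic energies at B3LYP-D3/TZVP in the gas phase, each side as the set optimised it, each molecule on its own. Ours, at B3LYP-D3(BJ)/def2-SVP on the set's geometries, are the bond orders (Wiberg, IAO basis) and the IAO charges.

Now the geometry of the four-atom ring. The optimised saddle point has lengths of 2.09 Å for C1-C6 and 2.35 Å for C4-C6 and 1.52 Å for N3-C1 at the transition state. For the carbon-carbon bond that breaks, the forecast of 2.30 Å for C4-C6 came out 0.05 Å too short, which counts as a hit. The forecast of 1.75 Å for N3-C1 came out 0.23 Å too long.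

How far has each bond come? In shares of bond order, C4-C6 has made 77% of its change in bond order, and N3-C1 has made 25% of its change in bond order. The new bond stands between them: C1-C6 has made 40% of its change in bond order. Setting the two breaking bonds side by side: the blind forecast that C4-C6 would be further along than N3-C1 at the transition state holds: C4-C6 is further along than N3-C1 at the transition state. Where does that place the saddle point? The three forming and breaking bonds have made 48% of their change in bond order on average at the transition state, and the saddle point is central.

Now the height. The calculation finds a barrier of 89.1 kcal/mol above the reactant. On that number, the blind forecast of 85.0 kcal/mol for the barrier came out 4.1 kcal/mol too low. The two sides compare with a reaction energy of 22.8 kcal/mol. The way back has a 66.2 kcal/mol reverse barrier above the separate products.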